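What can be read off before anything is computed? In `O=c1o[cH:5][cH:9][cH:1][cH:8]1` the ring oxygen sits on C5 and the ring carbonyl carbon on C8, with C9 and C1 between them. In `CC(=O)O[CH:6]=[C:4](C)C` an acetoxy group sits on C6 and two methyl groups sit on C4. The step as drawn is `O=c1o[cH:5][cH:9][cH:1][cH:8]1.CC(=O)O[CH:6]=[C:4](C)C>>CC(=O)O[C@H:6]1[C@H:8]2C(=O)O[C@H:5]([CH:9]=[CH:1]2)[C:4]1(C)C`. As drawn, from left to right, this step is a Diels-Alder reaction of a 2-pyrone with an alkene. Two bonds form, C8-C6 and C5-C4. C6-C4 drops to a single bond and C1-C9 gains double-bond character.

What should this cost? The forecaster reasoned that the ring would make a poor diene, since its delocalization would have to be given up. The forecaster assumed that the carbonyl group would withdraw electrons and call for an electron-rich partner. The forecaster judged that the acetoxy oxygen should enrich C4, yet mistook joining C4 to C5 for the less favourable match and so expected little polar help; C5 is in fact the electrophilic end of the diene, the better match for an electron-rich C4. The two methyl groups on C4 should press against the ring, and the acetoxy group on C6 should add a further cost. The forecaster concluded that all this would push the barrier up. And the energy released? The forecaster expected a release, since two pi bonds would become two sigma bonds. It reasoned that the lost delocalization, the sacrificed alkene and the tight bridged product would shrink that release.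

Before any number means anything, its terms have to be fixed. Energies are given in electronic energy at ωB97M-V/def2-TZVP//B3LYP-D3(BJ)/def2-SVP in the gas phase, unless something else is named, and a barrier is counted from the separated molecules. How high, then, is the saddle point? The calculation arrives at a barrier in electronic energy above the separated molecules at ωB97M-V/def2-TZVP//B3LYP-D3(BJ)/def2-SVP in the gas phase that comes to 19.9 kcal/mol. The blind forecast of 28.0 kcal/mol for the barrier in electronic energy above the separated molecules at ωB97M-V/def2-TZVP//B3LYP-D3(BJ)/def2-SVP in the gas phase was 8.1 kcal/mol too high.

A sceptic asks next where the count starts. What if it starts at the minimum on the reactant side of the path? The step then shows a barrier in electronic energy above the complex of the two partners at ωB97M-V/def2-TZVP//B3LYP-D3(BJ)/def2-SVP in the gas phase that comes to 28.1 kcal/mol.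

What happens when the method changes and the geometries stay? The barrier in electronic energy above the separated molecules in the gas phase, always with the saddle point and the minima on both sides as optimised at B3LYP-D3(BJ)/def2-SVP, comes to 15.3 kcal/mol at B3LYP-D3(BJ)/def2-SVP, 15.8 kcal/mol at B3LYP-D3(BJ)/6-31G(d), 20.0 kcal/mol at M06-2X/def2-TZVP, 18.3 kcal/mol at ωB97X-D/def2-SVP and 19.9 kcal/mol at ωB97M-V/def2-TZVP. And what does each change amount to against the method that made the geometries? In electronic energy in the gas phase, the change from B3LYP-D3(BJ)/def2-SVP to B3LYP-D3(BJ)/6-31G(d)//B3LYP-D3(BJ)/def2-SVP moves the barrier, counted from the separated molecules, by 0.5 kcal/mol, which counts as about the same. A second comparison follows: in electronic energy in the gas phase, the change from B3LYP-D3(BJ)/def2-SVP to ωB97X-D/def2-SVP//B3LYP-D3(BJ)/def2-SVP raises the barrier, counted from the separated molecules, by 3.0 kcal/mol. A third completes the set: in electronic energy in the gas phase, the change from B3LYP-D3(BJ)/def2-SVP to M06-2X/def2-TZVP//B3LYP-D3(BJ)/def2-SVP raises the barrier, counted from the separated molecules, by 4.7 kcal/mol.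

Does a continuum around the molecules move the count as well? Going from the gas phase to a conductor-like polarizable continuum model of acetonitrile at B3LYP-D3(BJ)/def2-SVP, in electronic energy, raises the barrier, counted from the separated molecules, by 2.0 kcal/mol, and going from the gas phase to the SMD (solvation model based on density) continuum model of acetonitrile at B3LYP-D3(BJ)/def2-SVP, in electronic energy, raises the barrier, counted from the separated molecules, by 1.7 kcal/mol. The second solvent brings a further pair: going from the gas phase to a conductor-like polarizable continuum model of toluene at B3LYP-D3(BJ)/def2-SVP, in electronic energy, raises the barrier, counted from the separated molecules, by 1.1 kcal/mol, and going from the gas phase to the SMD (solvation model based on density) continuum model of toluene at B3LYP-D3(BJ)/def2-SVP, in electronic energy, raises the barrier, counted from the separated molecules, by 1.6 kcal/mol.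

Where does the step lead? The path ends with a -12.6 kcal/mol reaction energy in electronic energy between the minima at the two ends of the path at B3LYP-D3(BJ)/def2-SVP in the gas phase. The step also shows a -21.4 kcal/mol reaction energy in electronic energy between the minima at the two ends of the path at ωB97M-V/def2-TZVP//B3LYP-D3(BJ)/def2-SVP in the gas phase. The calculation adds a -30.0 kcal/mol reaction energy in electronic energy between the separate, relaxed molecules of the two sides at ωB97M-V/def2-TZVP//B3LYP-D3(BJ)/def2-SVP in the gas phase. The blind forecast of -17.0 kcal/mol for the reaction energy in electronic energy between the separate, relaxed molecules of the two sides at ωB97M-V/def2-TZVP//B3LYP-D3(BJ)/def2-SVP in the gas phase was 13.0 kcal/mol too high.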